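What sits on the reacting atoms in `O=[C:10]1[O:11][C@@H:8]2[CH:2]=[CH:7][C@@:4]1(F)[CH:5]=[CH:3]2>>O=[C:10]=[O:11].F[c:4]1[cH:7][cH:2][cH:8][cH:3][cH:5]1`? C4 carries a fluorine atom and the carbonyl carbon C10, and C8 carries a hydrogen atom and the ring oxygen O11. The step drawn here, read from left to right, is a retro-Diels-Alder loss of carbon dioxide from the bicyclic adduct of a 2-pyrone and an alkyne.

Now read the left side with me. You have one bicyclic molecule with C4 and C8 as its bridgeheads, and three bridges run between them: C10 with O11, which is a cyclic ester link, then C7 with C2, and C5 with C3. Each of the two carbon bridges is a carbon-carbon double bond. And the right side? You find two separate molecules: carbon dioxide, made of C10, O11 and the carbonyl oxygen, and fluorobenzene, whose six-membered ring holds C4, C7, C2, C8, C3 and C5.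

Which bonds are gone? C4-C10 and C8-O11 break. Which are new? No pair of atoms that stands apart on the left is bonded on the right. O11-C10 rises to a double bond. C4-C7, C4-C5, C2-C8 and C8-C3, drawn single on the left, gain double-bond character as bonds of the benzene ring, and C7-C2 and C5-C3 become bonds of that ring too. C4 and C8 each have four neighbours on the left and three on the right.

The two levels differ in how the energy is computed, not in the structures: the geometries are those of B3LYP-D3(BJ)/def2-SVP; a reaction energy is the difference between the separate, relaxed molecules of the two sides; electronic energies in the gas phase are used throughout. At B3LYP-D3(BJ)/def2-SVP this step's reaction energy is -53.5 kcal/mol; at ωB97M-V/def2-TZVP it is -48.9 kcal/mol, a shift of +4.6 kcal/mol. Over 367 counted steps of this class, the median shift is +3.6 kcal/mol, with eight of ten between +3.0 kcal/mol and +4.4 kcal/mol; among those counted, this step lies over that span. For a further step in this class, add 3.6 kcal/mol to its reaction energy at B3LYP-D3(BJ)/def2-SVP to estimate the one at ωB97M-V/def2-TZVP, usually to within 0.8 kcal/mol (how far that span reaches from its median); the margin is on the shift between the two levels alone, not on how accurate either level is. This step by the rule: -53.5 kcal/mol plus 3.6 kcal/mol comes to -49.9 kcal/mol; the calculation at ωB97M-V/def2-TZVP has -48.9 kcal/mol; the two values lie 1.0 kcal/mol apart, outside the margin.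

How often such an estimate holds was counted on some computed cases of the class; for further cases it may hold less often.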